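In `C[C:4](=[O:6])[C:3](c1ccccn1)=[C:7]=[O:2].C[C:5]#[C:8]C>>C[c:4]1[o:6][c:5](C)[c:8](C)[c:7](=[O:2])[c:3]1-c1ccccn1`, the bonds to be made are O6-C5 and C7-C8, and no bond between two atoms is lost outright. The step drawn here, read from left to right, is a [4+2] cycloaddition of an alpha-oxoketene with an alkyne to a 4H-pyran-4-one.

What does each molecule bring? The ketene `C[C:4](=[O:6])[C:3](=[C:7]=[O:2])c1ccccn1` has C7 double-bonded to both O2 and C3. C3 bears a pyridine ring, joined through the ring carbon beside its nitrogen, and an acetyl group. The carbonyl carbon of that acetyl group is C4, which holds O6 by a double bond and bears a methyl group. The alkyne `C[C:5]#[C:8]C` is symmetric as drawn: C5 and C8 are joined by a triple bond, and each bears one methyl group.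

Which atoms of the ketene take up the alkyne? O6 receives C5, and C7 receives C8. These two atoms stand at the ends of the chain O6, C4, C3, C7, which spans four atoms. The alkyne adds two atoms to that chain.

What becomes of the bonds already present? O6-C4 drops to a single bond, and C3-C7 drops to a single bond. C4-C3 rises to a double bond. C5-C8 is drawn triple in the alkyne and double in the product. C7-O2 is drawn double on both sides.

What is new in the product? It has a six-membered ring of five carbons and one oxygen, with O6 now bonded to both C4 and C5. C7 is a ring carbonyl carbon bonded to C8, and C8 bears its methyl group.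

Gas phase, electronic energies, barriers from the separated molecules; the geometries come from B3LYP-D3(BJ)/def2-SVP. This step's barrier is 24.9 kcal/mol at M06-2X/def2-TZVP and 23.8 kcal/mol at ωB97M-V/def2-TZVP: it moves by -1.1 kcal/mol. Of its class 127 steps are computed alike: for them that move has a median of -1.0 kcal/mol, and eight of ten lie between -1.6 kcal/mol and -0.3 kcal/mol: this step lies inside that span. Add the class's median to a barrier at M06-2X/def2-TZVP: in eight of ten or more of these steps the sum lay within 0.7 kcal/mol of the barrier at ωB97M-V/def2-TZVP; on a next step of the class allow for as much. For this step too the sum came within the allowance: 23.9 kcal/mol, 0.1 kcal/mol from its barrier at ωB97M-V/def2-TZVP; taken as it is, the barrier at M06-2X/def2-TZVP misses that at ωB97M-V/def2-TZVP by 1.1 kcal/mol; this step is itself among the 127 steps counted.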